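As drawn in `C[C:6]([CH:3]=[CH2:1])=[CH2:7].[CH2:4]=[S:8]>>C[C:6]1=[CH:3][CH2:1][S:8][CH2:4][CH2:7]1`, a methyl group stands on C6, next to the methylene end C7 of the diene, and the other methylene end, C1, has beside it C3, which bears one hydrogen. The step drawn here, read from left to right, is a hetero-Diels-Alder reaction of a diene with a thiocarbonyl compound. On the left stand two molecules: the diene, with double bonds C7-C6 and C3-C1 on either side of the single bond C6-C3, and thioformaldehyde, in which C4 bears two hydrogens and a double bond to S8. The right side has one molecule, a six-membered ring of five carbon atoms and one sulfur atom, with one carbon-carbon double bond that carries the methyl group at one of its carbons. On the product side C7-C4 forms, between two carbons, and C1-S8 forms, between carbon and sulfur. C7-C6 drops to a single bond, C3-C1 drops to a single bond, and C4-S8 drops to a single bond. C6-C3 rises to a double bond. A reaction energy is the difference between the separate, relaxed molecules of the two sides; both levels are run on one set of geometries, from B3LYP-D3(BJ)/def2-SVP; all energies are electronic energies in the gas phase. From B3LYP-D3(BJ)/def2-SVP to ωB97M-V/def2-TZVP this step's reaction energy goes from -46.9 kcal/mol to -48.1 kcal/mol: the reaction energy shifts by -1.2 kcal/mol. Within the class, over 160 counted steps, shifts run from -5.9 kcal/mol to -1.6 kcal/mol in eight cases of ten, with a median of -3.8 kcal/mol; this step is among those counted and lies over that span. For a further step of this class, take 3.8 kcal/mol off the value at B3LYP-D3(BJ)/def2-SVP, and the result estimates that step's reaction energy at ωB97M-V/def2-TZVP, give or take 2.2 kcal/mol, as far as that span reaches from the median; it is the shift's spread that the margin measures: how near either level comes to the true value is another matter; the margin, 2.2 kcal/mol, is more than half of the median's 3.8 kcal/mol: the rule tells which way the reaction energy shifts rather than by how much. This step by the rule: -46.9 kcal/mol less 3.8 kcal/mol comes to -50.7 kcal/mol; at ωB97M-V/def2-TZVP the calculation gives -48.1 kcal/mol; the difference, 2.6 kcal/mol, is outside the margin; taken over unchanged, the value at B3LYP-D3(BJ)/def2-SVP would lie 1.2 kcal/mol from the one at ωB97M-V/def2-TZVP: closer than the rule's estimate.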